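In `C[C:4]1(O)[C:5](=[CH2:9])C=N[CH:8]1[NH2:3]>>[H]\[N:3]=[CH:8]/N=C\[C:5]([CH3:9])=[C:4](/C)O` one bond forms, C9-H3, and two bonds break, N3-H3 and C4-C8. A class here gathers steps in which the same bonds change; in this step a carbon-hydrogen bond forms, a carbon-carbon bond breaks, a hydrogen-nitrogen bond breaks, a carbon-carbon single bond becomes a double bond, a carbon-nitrogen single bond becomes a double bond and a carbon-carbon double bond becomes a single bond; its fellow members are steps that start from one molecule, from two public data sets, recomputed here. For the class it counts which bonds change and which of them share an atom, nothing else in the molecule; no member has more than 10 non-hydrogen atoms.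

What is the reactant? `[CH2:9]=[C:5]1C=N[CH:8]([NH2:3])[C:4]1(C)O` is a five-membered ring made of C4, C5, C8, the ring nitrogen and one further carbon, and that carbon is joined to the ring nitrogen by a double bond. C4 bears a methyl group and a hydroxyl group. C5 bears C9, a methylene end, through a double bond. C8 bears one hydrogen and an amino group, whose nitrogen is N3 and whose two hydrogens include H3.

How are the reacting atoms linked? N3, C8, C4, C5 and C9 lie along one unbranched chain of bonds, with H3 on the N3 end. At the saddle point these five atoms and H3 form a ring of six atoms.

Which bond orders change? C8-N3 rises to a double bond, C4-C5 rises to a double bond, and C9-C5 drops to a single bond.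

What is new in the product? `[H]\[N:3]=[CH:8]/N=C\[C:5]([CH3:9])=[C:4](/C)O` is an open chain with no ring. C9 is now a methyl group on C5, N3 bears one hydrogen and a double bond to C8, and C4, carrying its methyl and hydroxyl groups, is double-bonded to C5.

One level throughout, B3LYP-D3(BJ)/def2-SVP, geometries and harmonic frequencies included; 298.15 K, an ideal gas at 1 atm; in this class one molecule passes through the saddle point; each barrier is taken from the minimum at the reactant end of the path. The Gibbs free energy of activation is the electronic barrier plus the changes in zero-point energy and thermal enthalpy, plus the entropy term, which is minus the temperature times the change in entropy. In free energy the barrier of this step reads 57.4 kcal/mol, in electronic energy 61.4 kcal/mol: they differ by the correction, -4.0 kcal/mol. 44 of this class's steps give a median correction of -4.2 kcal/mol; their middle four fifths span -5.0 kcal/mol to -2.7 kcal/mol; the step told here lies inside that range. On a further step of the class take 4.2 kcal/mol off the electronic barrier and keep a margin of 1.5 kcal/mol: that held in at least four of five counted steps. The rule's answer for this step is 57.2 kcal/mol, the calculated barrier 57.4 kcal/mol; they part by 0.2 kcal/mol: inside the margin. On the same geometries the more reliable ωB97M-V/def2-TZVP gives this step an electronic barrier of 69.7 kcal/mol.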